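The bonds of this step change in a ring of six reacting atoms at the saddle point, and the reaction is drawn as `O=C[CH2:8][CH3:9].N=[C:7]=[NH:6]>>O=C[CH:8]=[CH2:9].[H]/N=[CH:7]/[NH2:6]`. The steps of one class all share one pattern of changing bonds between the same elements; in this step a carbon-hydrogen bond forms, a hydrogen-nitrogen bond forms, two carbon-hydrogen bonds break, a carbon-carbon single bond becomes a double bond and a carbon-nitrogen double bond becomes a single bond; the members are steps that start from two molecules, taken from a public data set and computed anew. In the steps of one class the same bonds change and the same ones share an atom; the members have at most 9 non-hydrogen atoms.

What are the two molecules? `[CH3:9][CH2:8]C=O` is propanal. Its C8 stands next to the aldehyde group and carries H8, and its C9 is the methyl carbon at the end of the chain and carries H9. `N=[C:7]=[NH:6]` is carbodiimide. Its C7 stands between two nitrogens, with a double bond to each, and N6 is one of these nitrogens, bearing one hydrogen of its own.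

Which atoms make up the ring? At the saddle point it runs C7, H8, C8, C9, H9, N6 and closes at C7.

Which bonds change? H8-C8 breaks and C7-H8 forms. H9-C9 breaks and N6-H9 forms. C8-C9 rises to a double bond, and N6-C7 drops to a single bond.

What comes out? One product is propenal, `[CH2:9]=[CH:8]C=O`, with its new carbon-carbon double bond. The other is formamidine, `[H]/N=[CH:7]/[NH2:6]`, in which C7 now bears the former H8 and N6, an amino nitrogen, bears the former H9.

The two barriers are taken from the separated molecules; one level serves throughout, B3LYP-D3(BJ)/def2-SVP in the gas phase, for geometries and harmonic frequencies too; in this class two molecules meet at the saddle point. The energy that vibrations keep at absolute zero, the zero-point energy, differs between starting point and saddle point: that difference is added to the electronic barrier. In electronic energy the barrier is 53.1 kcal/mol, with zero-point energy 50.4 kcal/mol: this step's correction comes to -2.7 kcal/mol. Four in five of 43 counted steps of the class show a correction from -3.8 kcal/mol to -2.5 kcal/mol, median -3.1 kcal/mol; this step's correction lies inside that range. On a further step of the class take 3.1 kcal/mol off the electronic barrier and keep a margin of 0.7 kcal/mol: that held in at least four of five counted steps. The rule's answer for this step is 50.0 kcal/mol, the calculated barrier 50.4 kcal/mol; they part by 0.4 kcal/mol: inside the margin. On the same geometries the more reliable ωB97M-V/def2-TZVP gives this step an electronic barrier of 63.7 kcal/mol.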